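One drawing, nothing else in hand: `C[Si](C)(C)[C:8]1=[CH:1][C@H:11]2[N:10]=[N:5][C@:4]1(C)[N:2]=[N:9]2>>C[Si](C)(C)[c:8]1[c:4](C)[n:5][n:10][cH:11][cH:1]1.[N:9]#[N:2]`. At first sight the forecaster reasoned that this step would have an enormous driving force.

As drawn, from left to right, this step is a retro-Diels-Alder loss of dinitrogen from the bicyclic adduct of an azine and an alkyne.

I read the reactant before going on. It is a bicyclic cage. C4 and C11 are the two bridgeheads. C4 carries a methyl group. C11 carries a hydrogen. Three bridges of two atoms each join them: C8 and C1, then N5 and N10, then N2 and N9. Each bridge holds a double bond in the drawing. The trimethylsilyl group stands on C8, and C1 carries a hydrogen.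

On the right side I count two molecules. One is a six-membered ring made of C4, N5, N10, C11, C1 and C8. The other is dinitrogen, made of N2 and N9. Two bonds break: C4-N2 and N9-C11. C4 loses N2 and keeps C8, N5 and the methyl group. C11 loses N9 and keeps C1, N10 and its hydrogen. N2-N9 goes from a double bond in the drawing to a triple bond.

The forecaster reasoned that the step would release a great deal of energy as the triple-bonded diatomic left. It concluded that the transition state should be early. The forecaster argued that adducts of this type would lose dinitrogen easily, so it expected a low barrier. The forecaster judged that the quaternary bridgehead C4 would better support partial positive or radical character as its bond lengthened. It expected C4-N2 to stretch further than N9-C11 at the plain methine bridgehead.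

Now I fix an order of questions. Height comes first, then the two lengths, then the position on the path.

The calculation finds a saddle point with a single imaginary frequency of 425i cm-1. Next the energies. The setting, unless another is named: electronic energy, ωB97M-V/def2-TZVP//B3LYP-D3(BJ)/def2-SVP, the gas phase, with a barrier measured from the reactant at its lowest located minimum. The step has a reaction energy of -58.2 kcal/mol between the separate, relaxed molecules of the two sides, in electronic energy at ωB97M-V/def2-TZVP//B3LYP-D3(BJ)/def2-SVP in the gas phase. Now the height of the pass. The saddle point stands at a 2.1 kcal/mol barrier above the reactant at its lowest located minimum, in electronic energy at ωB97M-V/def2-TZVP//B3LYP-D3(BJ)/def2-SVP in the gas phase. The blind forecast of 13.0 kcal/mol for the barrier in electronic energy above the reactant at its lowest located minimum at ωB97M-V/def2-TZVP//B3LYP-D3(BJ)/def2-SVP in the gas phase came out 10.9 kcal/mol too high.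

I move to the lengths. I take C4-N2 now. The optimised reactant has a C4-N2 distance of 1.53 Å at the reactant end of the path. The saddle point has a C4-N2 distance of 1.70 Å at the transition state. The forecast of 2.15 Å for C4-N2 came out 0.45 Å too long.

Then N9-C11. The optimised reactant has an N9-C11 distance of 1.52 Å at the reactant end of the path. The saddle point has an N9-C11 distance of 1.68 Å at the transition state. The forecast of 1.95 Å for N9-C11 came out 0.27 Å too long. Side by side, C4-N2 at the transition state, 1.70 Å, and N9-C11, 1.68 Å, are about the same.

How far have the bonds come? That needs a measure. Bond orders are Wiberg bond orders in the IAO basis and charges are IAO charges, at B3LYP-D3(BJ)/def2-SVP. Across the two breaking bonds, the bond order of C4-N2 at the transition state, 0.69, and that of N9-C11, 0.70, are about the same. The departing pair shows a bond order of 2.20 for N2-N9 at the transition state. Inside the ring I read a bond order of 1.81 for N10-N5, a bond order of 1.03 for C4-N5 and a bond order of 1.04 for C11-N10. Two of the ring bonds between carbons show a bond order of 1.07 for C4-C8 and a bond order of 1.09 for C11-C1.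

Then the motion at the saddle point. C4-N2 makes up 48% of the stretching of the two breaking bonds in the imaginary mode, and N9-C11 makes up 52% of the stretching of the two breaking bonds in the imaginary mode. Along the path C4-N2 and N9-C11 change together, and the path runs in one stage.

My remaining question is the position on the path. C4-N2 has made 24% of its change in bond order at the transition state, and N9-C11 has made 23% of its change in bond order. On average the two breaking bonds stand at 23% of their change in bond order. C4-N2 and N9-C11 are about equally far along at the transition state. The blind forecast that the transition state would be early holds: this is an early transition state.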